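`[N-:4]=[N+:2]=[O:6].C[C:1](C)=[CH:9]C1CCC1`

Look at what sits on the reacting atoms. C1 carries two methyl groups, C9 carries one hydrogen and a cyclobutyl ring, and the double bond C9-C1 joins them. The other molecule, `[N-:4]=[N+:2]=[O:6]`, is a chain of three atoms with N4 at one end, O6 at the other and N2 in the middle. Here is the step as drawn: `[N-:4]=[N+:2]=[O:6].C[C:1](C)=[CH:9]C1CCC1>>C[C:1]1(C)[N:4]=[N:2][O:6][C@@H:9]1C1CCC1`. The step drawn here, read from left to right, is a 1,3-dipolar cycloaddition of nitrous oxide to an alkene.

Which bonds change? O6-C9 forms, N4-C1 forms, C9-C1 drops to a single bond and O6-N2 drops to a single bond. The product holds a five-membered ring of C1, N4, N2, O6 and C9.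

What barrier should such a pair have? The forecaster reasoned that the trisubstituted alkene should narrow the frontier gap with the dipole and lower the barrier somewhat. It expected the methyl groups and the cyclobutyl ring to impede the approach. The forecaster argued that the strongly bound pi electrons of the dipole should keep the intrinsic barrier high. It concluded that the barrier should stand clearly above those of ordinary cycloadditions. And the energy of reaction? The forecaster reasoned that two new sigma bonds in place of two pi bonds should make the reaction release energy. It expected the weak nitrogen-nitrogen double bond and oxygen-nitrogen single bond of the ring to cap that release at a moderately negative value.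

So how high is the barrier? Start with the convention: unless something else is named, an energy here is an electronic energy at ωB97M-V/def2-TZVP on geometries from B3LYP-D3(BJ)/def2-SVP in the gas phase and a barrier is counted from the separated molecules. The saddle point stands at a barrier of 28.0 kcal/mol in electronic energy above the separated molecules at ωB97M-V/def2-TZVP//B3LYP-D3(BJ)/def2-SVP in the gas phase. The blind forecast of 27.0 kcal/mol for the barrier in electronic energy above the separated molecules at ωB97M-V/def2-TZVP//B3LYP-D3(BJ)/def2-SVP in the gas phase came out 1.0 kcal/mol too low, which counts as a hit.

Now walk through the kinds of energy. Zero-point energy comes in next, and you read a barrier of 28.8 kcal/mol in electronic energy with zero-point energy above the separated molecules at ωB97M-V/def2-TZVP//B3LYP-D3(BJ)/def2-SVP in the gas phase. The barrier, counted from the separated molecules, moves by 0.8 kcal/mol when electronic energy with zero-point energy takes the place of electronic energy at B3LYP-D3(BJ)/def2-SVP in the gas phase: the two values count as about the same. What about enthalpy? The calculation has a barrier of 28.0 kcal/mol in enthalpy above the separated molecules at ωB97M-V/def2-TZVP//B3LYP-D3(BJ)/def2-SVP in the gas phase. The barrier, counted from the separated molecules, moves by 0.0 kcal/mol when enthalpy takes the place of electronic energy at B3LYP-D3(BJ)/def2-SVP in the gas phase: the two values count as about the same. Then comes free energy, with a barrier of 40.3 kcal/mol in free energy (harmonic, 1 atm) above the separated molecules at ωB97M-V/def2-TZVP//B3LYP-D3(BJ)/def2-SVP in the gas phase. The barrier, counted from the separated molecules, rises by 12.3 kcal/mol when free energy (harmonic, 1 atm) takes the place of electronic energy at B3LYP-D3(BJ)/def2-SVP in the gas phase. Turn to the low modes and you find a barrier of 40.4 kcal/mol in free energy (low modes after Grimme, 1 atm) above the separated molecules at ωB97M-V/def2-TZVP//B3LYP-D3(BJ)/def2-SVP in the gas phase. The standard state of a free energy for dissolved molecules is the concentration of a mole per litre. On that standard state you read a barrier of 38.4 kcal/mol in free energy (harmonic, 1 M) above the separated molecules at ωB97M-V/def2-TZVP//B3LYP-D3(BJ)/def2-SVP in the gas phase. The low modes treated as before give a barrier of 38.5 kcal/mol in free energy (low modes after Grimme, 1 M) above the separated molecules at ωB97M-V/def2-TZVP//B3LYP-D3(BJ)/def2-SVP in the gas phase.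

What happens if you keep the geometries and change the method? One set of structures, the saddle point and the minima on both sides as optimised at B3LYP-D3(BJ)/def2-SVP, gives a barrier in electronic energy above the separated molecules in the gas phase of 22.5 kcal/mol at B3LYP-D3(BJ)/def2-SVP, 25.8 kcal/mol at B3LYP-D3(BJ)/def2-TZVP, 25.6 kcal/mol at M06-2X/6-31G(d), 31.1 kcal/mol at ωB97X-D/def2-TZVP and 28.0 kcal/mol at ωB97M-V/def2-TZVP. Take the shifts one at a time. In electronic energy in the gas phase, the change from B3LYP-D3(BJ)/def2-SVP to B3LYP-D3(BJ)/def2-TZVP//B3LYP-D3(BJ)/def2-SVP raises the barrier, counted from the separated molecules, by 3.3 kcal/mol. In electronic energy in the gas phase, the change from B3LYP-D3(BJ)/def2-SVP to M06-2X/6-31G(d)//B3LYP-D3(BJ)/def2-SVP raises the barrier, counted from the separated molecules, by 3.1 kcal/mol. In electronic energy in the gas phase, the change from B3LYP-D3(BJ)/def2-SVP to ωB97X-D/def2-TZVP//B3LYP-D3(BJ)/def2-SVP raises the barrier, counted from the separated molecules, by 8.6 kcal/mol.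

Where does the step lead? The path shows a reaction energy of -11.6 kcal/mol in electronic energy between the minima at the two ends of the path at ωB97M-V/def2-TZVP//B3LYP-D3(BJ)/def2-SVP in the gas phase. The step also has a reaction energy of -4.5 kcal/mol in electronic energy between the minima at the two ends of the path at B3LYP-D3(BJ)/def2-SVP in the gas phase. The two sides show a reaction energy of -15.5 kcal/mol in electronic energy between the separate, relaxed molecules of the two sides at ωB97M-V/def2-TZVP//B3LYP-D3(BJ)/def2-SVP in the gas phase. The blind forecast of -17.0 kcal/mol for the reaction energy in electronic energy between the separate, relaxed molecules of the two sides at ωB97M-V/def2-TZVP//B3LYP-D3(BJ)/def2-SVP in the gas phase came out 1.5 kcal/mol too low, which counts as a hit.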